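In `c1cc(C[CH:4]=[O+:1][BH3-:9])co1>>c1cc(C[CH2:4][O:1][BH2:9])co1`, H9-C4 is the bond that forms and B9-H9 the bond that breaks. The step drawn here, read from left to right, is a hydride shift from boron to carbon in the Lewis adduct of a borane and a carbonyl compound. The reactant, `[BH3-:9][O+:1]=[CH:4]Cc1ccoc1`, is one molecule with two parts joined through a methylene group. One part is a furan ring of five atoms, four carbons and one oxygen, and its substituent stands on a ring carbon that has no bond to the ring oxygen. The other part is the reacting chain. The methylene carbon is bonded to C4, and C4 carries one hydrogen and stands in a double bond to O1. This is an aldehyde group whose oxygen, O1, is bound to boron. B9 holds three hydrogens: H9 and two others. As drawn, O1 has a formal positive charge and B9 a formal negative charge, and the molecule has no other formal charges. The atoms H9, B9, O1 and C4 make up an unbranched sequence of named atoms, and every change in the step lies along it. C4-O1 drops to a single bond in the same step. B9-O1 is drawn as a single bond on both sides of the arrow. The furan ring and the methylene group are drawn identically on both sides, and none of their bonds stands among the changes. New in the product, `[BH2:9][O:1][CH2:4]Cc1ccoc1`, is the bond from C4 to H9: C4 now bears two hydrogens, the methylene carbon and O1, while B9 bears two hydrogens and O1, and both formal charges are gone.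

In this class one molecule passes through the saddle point; level, geometries and harmonic frequencies: B3LYP-D3(BJ)/def2-SVP, gas phase; both barriers count from the reactant at its lowest located minimum. The energy that vibrations keep at absolute zero, the zero-point energy, differs between starting point and saddle point: that difference is added. The barrier goes from 15.8 kcal/mol in electronic energy to 14.5 kcal/mol with zero-point energy: by -1.3 kcal/mol. 177 reactions counted for the class: a median correction of -0.9 kcal/mol, four in five between -1.2 kcal/mol and -0.7 kcal/mol. A margin of 0.3 kcal/mol around the electronic barrier less 0.9 kcal/mol took in at least four in five of these reactions: keep it for a further reaction. 15.8 kcal/mol less 0.9 kcal/mol leaves 14.9 kcal/mol; computed: 14.5 kcal/mol; the gap, 0.4 kcal/mol, lies outside the margin.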